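Put yourself where the forecaster stood. It could see the structures, the bonds that change, the level and the medium, and it could see no number from the calculation. You start from the same place, with the step as drawn: `C[Se@:8](=[O:4])[C:6]1(C#N)CCC[CH2:7]1>>C[Se:8][OH:4].N#C[C:6]1=[CH:7]CCC1`.

The step drawn here, read from left to right, is a selenoxide syn elimination.

What can you read off? The reactant holds a carbon ring of five atoms. C6 bears the cyano group and the selenium, and its neighbour C7 bears H7. Se8 carries a methyl group and the oxygen O4. H7-O4 forms, while H7-C7 breaks and C6-Se8 breaks. In the same step C7-C6 rises to a double bond and Se8-O4 drops to a single bond.

How would someone reason from that view? O4 should reach back to pull H7 off C7 as C6-Se8 lets go. The forecaster reasoned that all this would run in one concerted motion with no charged intermediate. It expected the cyano group to stabilize the developing pi character at C6. The ring should hold H7 in the orientation that the cyclic arrangement requires. The oxygen should serve as a good internal base, and gathering the atoms into a ring should cost some entropy in the free energy. The forecaster guessed one figure for the barrier from these points.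

It expected C6-Se8 to be stretched beyond its normal length. H7 should sit between C7 and O4, and the forecaster guessed a distance for H7-C7 as well. The forecaster reasoned that an exothermic step and the help of the cyano group should keep the transition state from being late. It concluded that the transition state would be central.

Now the calculation, beginning with the hydrogen on C7. The path opens with an H7-C7 distance of 1.10 Å at the reactant end of the path, and next comes an H7-C7 distance of 1.27 Å at the transition state. The forecast of 1.35 Å for H7-C7 was 0.08 Å too long, which counts as a hit.

Where is the hydrogen going? Toward oxygen the calculation has an H7-O4 distance of 1.33 Å, and next comes an H7-O4 distance of 0.97 Å at the product end of the path.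

Now the selenium side. The carbon-selenium bond sets out from a C6-Se8 distance of 2.06 Å at the reactant end of the path, and next comes a C6-Se8 distance of 2.62 Å at the transition state. The forecast of 2.30 Å for C6-Se8 was 0.32 Å too short.

What moves in that structure? The optimised geometry has a single imaginary frequency of 821i cm-1. H7-O4 makes up 58% of the stretching of the three forming and breaking bonds in the imaginary mode, and H7-C7 makes up 41% of the stretching of the three forming and breaking bonds in the imaginary mode. C6-Se8 makes up 1% of the stretching of the three forming and breaking bonds in the imaginary mode.

How far have the bonds come? For this question, charges are IAO charges and bond orders are Wiberg bond orders in the IAO basis, at B3LYP-D3(BJ)/def2-SVP. The optimised structure carries H7-O4 with a bond order of 0.36 at the transition state, H7-C7 with a bond order of 0.53 and C6-Se8 with a bond order of 0.35. Beside them stand C7-C6 with a bond order of 1.25 and Se8-O4 with a bond order of 1.11.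

Put those orders on a scale from start to finish. H7-O4 has covered 41% of the way to its product bond order, and H7-C7 has covered 43% of the way to its product bond order. C6-Se8 has covered 53% of the way to its product bond order. For the hydrogen, along the path H7-C7 and H7-O4 change together, and H7-C7 and H7-O4 are about equally far along at the transition state. On average the three forming and breaking bonds stand at 46% of their change in bond order at the transition state. The blind forecast that the transition state would be central holds: the transition state is central.

That leaves the energies. For these, unless the sentence names something else, read every energy as free energy (harmonic, 1 atm) at ωB97M-V/def2-TZVP on geometries from B3LYP-D3(BJ)/def2-SVP in the gas phase and every barrier as measured from the minimum at the reactant end of the path. The step as a whole comes to a reaction energy of -9.3 kcal/mol in free energy (harmonic, 1 atm) between the minima at the two ends of the path at ωB97M-V/def2-TZVP//B3LYP-D3(BJ)/def2-SVP in the gas phase.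

And how high is the climb? With the saddle point and the minima on both sides kept as optimised at B3LYP-D3(BJ)/def2-SVP, the barrier in free energy (harmonic, 1 atm) above the minimum at the reactant end of the path in the gas phase comes to 13.2 kcal/mol at B3LYP-D3(BJ)/def2-SVP, 15.7 kcal/mol at B3LYP-D3(BJ)/6-31G(d), 15.4 kcal/mol at PBE0-D3(BJ)/def2-SVP, 20.4 kcal/mol at ωB97X-D/def2-SVP and 24.0 kcal/mol at ωB97M-V/def2-TZVP. The blind forecast of 20.0 kcal/mol for the barrier in free energy (harmonic, 1 atm) above the minimum at the reactant end of the path at ωB97M-V/def2-TZVP//B3LYP-D3(BJ)/def2-SVP in the gas phase was 4.0 kcal/mol too low.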